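`C[C:4]1(C)[C:5](=O)[O:9][C@@H:8]1c1ccoc1>>C[C:4](C)=[CH:8]c1ccoc1.O=[C:5]=[O:9]`

`COC(OC)[C@H:8]1[O:9][C:5](=O)[C:4]1(C)C>>COC(OC)[CH:8]=[C:4](C)C.O=[C:5]=[O:9]`

One class holds both reactions shown: taken from left to right as drawn, either one is a loss of carbon dioxide from a beta-lactone ([2+2] cycloreversion to an alkene).

One group is changed between the two structures, the one on C8: the 3-furyl member has a furan ring there, joined to C8 through a ring carbon, and the dimethoxymethyl member has a carbon bearing two methoxy groups and one hydrogen. The left-hand side of each reaction is a single molecule, a beta-lactone with a four-membered ring. The ring runs from C4 to C5, on to O9, on to C8 and back to C4, and C5 is the carbonyl carbon. The right-hand side of each reaction is two separate molecules, an alkene and carbon dioxide. The carbon dioxide holds C5, O9 and the carbonyl oxygen of the lactone, and the alkene holds C4, C8 and the changed group. In both members C4-C5 breaks and C8-O9 breaks. C4-C8 rises to a double bond, and O9-C5 rises to a double bond. On each side the changed group stands on C8, an atom whose bonds change: on the left-hand side C8 is a ring atom of the beta-lactone, and on the right-hand side it is one end of the alkene double bond.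

Which member has the lower, that is the more negative, reaction energy is said only for differences above 1.0 kcal/mol; one definition serves both members: right-hand side less left-hand side, taken between the separate, relaxed molecules of the two sides; the level B3LYP-D3(BJ)/def2-SVP and electronic energy are common to the four reaction energies; the same structures, those optimised in the gas phase, are used in both media.

In the gas phase, -11.6 kcal/mol is computed as the reaction energy of the 3-furyl member, -7.5 kcal/mol as that of the dimethoxymethyl member: a difference of 4.1 kcal/mol, and the 3-furyl member lies lower.

The reaction energies in a conductor-like polarizable continuum model of acetonitrile are -9.3 kcal/mol (the 3-furyl member) and -4.9 kcal/mol (the dimethoxymethyl member); the 3-furyl member's reaction energy is the lower of the two, by 4.4 kcal/mol.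

The difference, the dimethoxymethyl member's reaction energy less the 3-furyl member's, is itself a reaction energy: that of a formal exchange, the dimethoxymethyl member's reaction run forwards and the 3-furyl member's run backwards.

On going from the gas phase to the conductor-like model of acetonitrile the reaction energy of the 3-furyl member shifts by +2.3 kcal/mol, the one of the dimethoxymethyl member by +2.6 kcal/mol; the difference was +4.1 kcal/mol and becomes +4.4 kcal/mol: a change of 0.3 kcal/mol.

For 196 pairs from 106 reactions of the class, this change of medium shifts a reaction energy by 2.7 kcal/mol and the difference within a pair by 0.6 kcal/mol, median sizes; in eight pairs out of ten the difference changes by at most 1.0 kcal/mol; a lower member can be named in the gas phase in 140 pairs: in the conductor-like model of acetonitrile the same member is lower in 120, the other in none, and the call is too close in 20; this pair is part of that count.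

Looking ahead to the next pair of this class, estimate the difference in the conductor-like model of acetonitrile by the one in the gas phase; eight times out of ten the two lie within 1.0 kcal/mol; the ranking is kept in 120 of 140 ranked pairs; for a single reaction energy the median shift is 2.7 kcal/mol, two times the difference's 0.6 kcal/mol or more; whether the continuum model is right in itself, these counts do not say.

This pair: a change of 0.3 kcal/mol in the difference, within the 1.0 kcal/mol that covers eight pairs in ten; the ranking is the same both times: the 3-furyl member lies lower in the gas phase and in the conductor-like model of acetonitrile.

How often such an estimate holds was counted on some computed cases of the class; for further cases it may hold less often.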